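Boron with two methoxy groups and an allyl chain on one side, bare formaldehyde on the other: `CO[B:6](OC)[CH2:2][CH:3]=[CH2:1].[CH2:8]=[O:9]>>CO[B:6](OC)[O:9][CH2:8][CH2:1][CH:3]=[CH2:2]`. As drawn, from left to right, this step is an allylboration of an aldehyde. Starting at the reacting atoms: B6 is a three-coordinate boron holding two methoxy groups and C2, the attached methylene of the allyl chain. That chain runs C2, C3, C1, with its double bond drawn between C3 and C1, and C1 is a bare methylene end. Formaldehyde brings C8, which carries two hydrogens and no other substituent, double-bonded to its oxygen O9. On the product side stands one molecule, a borate ester: B6 now holds three oxygens, the two methoxy oxygens and O9. From O9 a four-carbon chain runs C8, C1, C3, C2 and ends in a terminal double bond. New on the product side are C1-C8, joining the carbonyl carbon to the methylene end of the allyl chain, and B6-O9, joining boron to the carbonyl oxygen. Gone is C2-B6, the bond that tied the allyl chain to boron. C3-C2 rises to a double bond. C1-C3 drops to a single bond, and O9-C8 drops to a single bond as well. Both reaction energies are differences between the separate, relaxed molecules of the two sides, product side less reactant side; in this class two molecules become one; geometries, harmonic frequencies and energies are all computed at B3LYP-D3(BJ)/def2-SVP in the gas phase. In electronic energy the reaction energy is -51.3 kcal/mol, with zero-point energy -46.4 kcal/mol: this step's correction comes to +4.9 kcal/mol. Zero-point energy is what vibrations hold even at absolute zero; two molecules end as one, so free motion has turned into further vibrations, and the product side holds more zero-point energy. Over all 22,029 computed steps in which two molecules become one, whatever their class, none larger than 28 non-hydrogen atoms, +4.5 kcal/mol is the median correction, and from +3.4 kcal/mol to +5.6 kcal/mol lie four in five; a step of an unknown class can go by this: add 4.5 kcal/mol to its electronic reaction energy, give or take 1.1 kcal/mol. That count is mostly of cycloadditions, though, and a whole class of any kind can lie outside its margin. Counting this class alone, 98 steps give a median correction of +4.0 kcal/mol, four in five between +3.3 kcal/mol and +4.6 kcal/mol; the step told here stands over that range. On a further step of the class the estimate of the reaction energy with zero-point energy is its electronic reaction energy plus 4.0 kcal/mol, give or take 0.7 kcal/mol (how far that range reaches from its median); such a margin covers the correction alone and says nothing of how accurate either reaction energy is. This step by the coarser rule: -46.8 kcal/mol, against -46.4 kcal/mol from the calculation, a gap of 0.4 kcal/mol, inside that rule's margin of 1.1 kcal/mol. With the class known, -51.3 kcal/mol plus 4.0 kcal/mol comes to -47.3 kcal/mol, which leaves 0.9 kcal/mol to the computed -46.4 kcal/mol, outside the class's margin of 0.7 kcal/mol; on this step the rule by the count of molecules is the closer of the two.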